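Start at the reactant end of the path, where every bond is still as drawn in the reactant. The step as drawn is `O=[C:5]1[CH:3]=[C:2](Cl)[C@H:7]1Oc1ccccc1>>O=[C:5]=[CH:3]/[C:2](Cl)=[CH:7]\Oc1ccccc1`. As drawn, from left to right, this step is an electrocyclic ring opening of a cyclobutenone to a vinylketene.

The reactant, `O=[C:5]1[CH:3]=[C:2](Cl)[C@H:7]1Oc1ccccc1`, holds a four-membered ring of carbons only, and read in order round the ring these are C5, C3, C2 and C7. C5 is the ketone carbon, with its double bond to oxygen. C3 carries one hydrogen and is joined to C2 by the ring's carbon-carbon double bond. C2 carries the chlorine. C7 carries one hydrogen and a phenoxy group, bound through its oxygen, and its single bond to C5 closes the ring. C7 is the one stereocentre of the reactant as drawn.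

For a chemist planning around this molecule, the bond to look at is the one between the ketone carbon and the carbon bearing the phenoxy group. The chlorine stands next to that bond, on C2, which is bonded to C7 and sits across the ring from C5.

Now the changes, read off the two drawings. C5-C7 breaks, and it is the one bond of the step that goes. No bond forms between atoms that were apart in the reactant. C5-C3 rises to a double bond, and C5 then has two double bonds, one to oxygen and one to C3. C2-C7 rises to a double bond. C3-C2 drops to a single bond. The carbon-carbon double bond of the reactant has thus shifted by one position along the chain.

The product, `O=[C:5]=[CH:3]/[C:2](Cl)=[CH:7]\Oc1ccccc1`, is an open chain that runs from the ketene oxygen through C5, C3, C2 and C7 to the phenoxy group. The chlorine is still on C2 and the phenoxy group still on C7, and these two groups now stand at the two ends of the C2-C7 double bond. C3 and C7 each keep their hydrogen. Nothing leaves and nothing joins, and the phenyl ring is drawn the same on both sides.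

The question for the path is where along these changes the saddle point lies.

At B3LYP-D3(BJ)/def2-SVP in the gas phase: electronic energies, counted from the minimum at the reactant end of the path; a bond's progress is the share made of its change in Wiberg bond order between the path's two ends. This step's barrier is 29.2 kcal/mol and its reaction energy -6.5 kcal/mol. The saddle point has C5-C7 at 2.13 Å (bond order 0.39). The breaking bond has come 60% of its way at the saddle point; the 632 steps of its class computed alike show a median of 59%, eight of ten between 56% and 63%: this step lies inside that span. Cut in two at their median reaction energy, -1.5 kcal/mol, these steps part so: the half with the lower reaction energies has its saddle points at a median of 58%, the other half at 60%: in this class the bonds have come less far at the saddle points of the steps with the lower reaction energies; this step is of the half with the lower reaction energies. From class to class: of the 87 classes computed alike, the third whose median reaction energies are the most downhill (-107.9 kcal/mol to -31.5 kcal/mol) has its classes' saddle points at a median of 27%, the middle third 39%, the third at the uphill end (-9.5 kcal/mol to +39.7 kcal/mol) 51%; this step's class, at -1.5 kcal/mol, is of the last third; for related steps textbooks know this direction, the more downhill the earlier the saddle point, as the Hammond postulate. In this step's class the bonds have come within 4 points of the class's median in eight of ten or more of the steps: so much to allow for on a next step of the class; less far the lower that next step's reaction energy.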